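Look at what the forecaster had on its desk: the structures, the bonds that change, the level, the medium and the question asked. It had no number from the calculation. You get the same view now. Here is the reaction as drawn: `[c:5]1(=[O:6])cccc[nH:2]1.s1c(-c2cnccc2)ccc1C[NH+:1](Cc1ccc(s1)-c1cccnc1)[C@@:4]([O-:8])(Oc1ccccc1)OC(C)(C)C>>c1cccc(c1)O[C@:4](OC(C)(C)C)([OH:8])[N:1](Cc1sc(-c2cccnc2)cc1)Cc1ccc(s1)-c1cnccc1.c1ccc[n:2][c:5]1[OH:6]`.

What can you read off it? On the left of the arrow, N1 bears H1 and a positive charge, and O8 bears a negative charge. Both N1 and O8 sit on C4, which also carries the tert-butoxy and phenoxy groups. In the pyridone, N2 bears H2 and C5 carries O6. On the right, the former H2 sits on O8 and the former H1 sits on O6. Two bonds form, O8-H2 and H1-O6, and two break, N1-H1 and N2-H2.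

In kind, the step is a proton relay by way of 2-pyridone which converts a zwitterionic tetrahedral adduct into the neutral form.

What would you reason from that? The forecaster thought the separated charges on O8 and N1 were very unfavourable in the gas phase. It argued that the alkoxide would be a far stronger base than the pyridone anion. It reasoned that neutralising the charges should release much energy. It inferred a figure for the barrier from these points. The forecaster pictured H2 moving toward O8, with the ring gaining some anion character. That should make O6 more basic, and O6 should then pull on H1. At the saddle point H1 should only be starting to shift. N1-H1 should be only moderately stretched beyond its normal length. H1-O6 should stay a short contact that is longer than a formed hydroxyl bond.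

Now for the calculation. The source of both geometries and energies is a neural network potential named OrbMol v2. As for the energies, the measure is gas-phase electronic energy, from the minimum on the reactant side; at the reactant end the molecules form one complex.

What is the barrier? The step faces a 6.5 kcal/mol barrier. The blind guess of 3.0 kcal/mol for the barrier lay 3.5 kcal/mol too low. One conformer and arrangement of the partners was followed, and a lower one may exist.

Now look at the transition state itself. Begin with H2, which N2 gives up and O8 takes. The reactant has N2-H2 of length 1.04 Å at the path's reactant end, and the transition state has N2-H2 of length 1.36 Å in the transition state. On the O8 side, the transition state shows O8-H2 at 1.15 Å in the transition state, and the product shows O8-H2 at 1.00 Å at the product end.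

What do the bond orders say? Wiberg bond orders come from GFN2-xTB. For H2 you read N2-H2 with a bond order of 0.35 in the transition structure and O8-H2 with a bond order of 0.51. Turn to H1, which N1 gives up and O6 takes: here you read N1-H1 with a bond order of 0.63 and H1-O6 with a bond order of 0.26. C4 and C5 come in as well, with C4-O8 with a bond order of 1.13 and O6-C5 with a bond order of 1.36.

And the distances around H1? The reactant has N1-H1 of length 1.05 Å at the path's reactant end, and the transition state has N1-H1 measuring 1.14 Å at the transition state. The forecast of 1.13 Å for N1-H1 proved 0.01 Å too short.

What about the bond forming to O6? The product has an H1-O6 distance of 0.99 Å at the path's product end, and the transition state has H1-O6 at 1.40 Å in the transition state. The forecast of 1.48 Å for H1-O6 was 0.08 Å too long. The potential imitates ωB97M-V/def2-TZVPD. To match DFT on like steps, the energy of the saddle point was lowered by three tenths of a kcal/mol. Zero-point energy is not part of the electronic energies, and a hydrogen moves in this step.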